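`COc1ccccc1[S@:7](=[O:2])[S:5][CH:6](C)C`

Look first at what sits on S7: a benzene ring with a methoxy group on the neighbouring ring carbon, a double bond to O2 and a single bond to S5. S7 is also drawn as a stereocentre. S5 is joined to C6, the central carbon of an isopropyl group, so C6 carries two methyl groups and the hydrogen H6. The reaction as drawn is `COc1ccccc1[S@:7](=[O:2])[S:5][CH:6](C)C>>COc1ccccc1[S:7][OH:2].C[C:6](C)=[S:5]`. The step drawn here, read from left to right, is a syn elimination of a thiosulfinate over five centres, giving a thiocarbonyl compound and a sulfenic acid. One molecule, the thiosulfinate `COc1ccccc1[S@:7](=[O:2])[S:5][CH:6](C)C`, gives two. H6-C6 breaks and H6-O2 forms, which moves H6 from carbon to oxygen. S5-S7 breaks, and this is the bond that splits the molecule in two. C6-S5 rises to a double bond and S7-O2 drops to a single bond. At the saddle point, H6, O2, S7, S5 and C6 form a ring of five atoms. In the sulfenic acid `COc1ccccc1[S:7][OH:2]`, O2 now bears the former H6; in the thiocarbonyl compound `C[C:6](C)=[S:5]`, C6 now bears no hydrogen and S5 is bonded to C6 alone. Electronic energies in the gas phase, barriers from the reactant at its lowest located minimum; both levels on geometries from B3LYP-D3(BJ)/def2-SVP. From B3LYP-D3(BJ)/def2-SVP to ωB97M-V/def2-TZVP this step's barrier goes from 16.8 kcal/mol to 28.6 kcal/mol: by +11.8 kcal/mol. Eight of ten of the 96 steps of its class computed alike show a move between +9.5 kcal/mol and +11.8 kcal/mol, with a median of +10.6 kcal/mol: this step lies at the upper edge of that span. For a next step computed alike, put the ωB97M-V/def2-TZVP barrier at the B3LYP-D3(BJ)/def2-SVP barrier plus the class's median, allowance 1.2 kcal/mol: no fewer than eight of ten counted steps lay within the allowance. Left as it stands, this step's 16.8 kcal/mol at B3LYP-D3(BJ)/def2-SVP lies 11.8 kcal/mol from its barrier at ωB97M-V/def2-TZVP; the class's median added gives a sum of 27.4 kcal/mol, 1.2 kcal/mol away: within the allowance. None of the 96 steps counted is this step.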